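In `CC(=O)[C:9]#[N+:2][O-:6].CO[C@H](C)[CH:3]=[O:4]>>CO[C@H](C)[C@H:3]1[O:6][N:2]=[C:9](C(C)=O)[O:4]1`, the bonds that have to be made are C9-O4 and O6-C3.

The step drawn here, read from left to right, is a 1,3-dipolar cycloaddition of a nitrile oxide to a carbonyl group.

What are the two molecules on the reactant side? The nitrile oxide is `CC(=O)[C:9]#[N+:2][O-:6]`. Its C9 is triply bonded to N2, N2 bears a formal positive charge, and O6, attached to N2, bears a formal negative charge. C9 also carries an acetyl group. The carbonyl partner is `CO[C@H](C)[CH:3]=[O:4]`, an aldehyde whose carbonyl group consists of C3 and O4. C3 carries one hydrogen and a stereocentre, and that stereocentre bears a methoxy group and a methyl group.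

What stands on the product side? There is one molecule, `CO[C@H](C)[C@H:3]1[O:6][N:2]=[C:9](C(C)=O)[O:4]1`, and it contains a five-membered ring. The nitrile oxide supplies three ring atoms, C9, N2 and O6, and the aldehyde supplies two, C3 and O4. The formal charges on N2 and O6 are absent from this molecule, and C3 is now a stereocentre, drawn with a defined configuration.

Which atom of one molecule meets which atom of the other? The nitrile oxide carbon C9 meets the carbonyl oxygen O4, and the nitrile oxide oxygen O6 meets the carbonyl carbon C3.

What happens to the multiple bonds? C9-N2 drops to a double bond, and O4-C3 drops to a single bond. No pair of bonded atoms comes apart entirely.

The geometries, the harmonic frequencies and the energies all come from one level, B3LYP-D3(BJ)/def2-SVP in the gas phase; the two reaction energies told here are taken between the separate, relaxed molecules of the two sides, as the product side's energy less the reactant side's; throughout this class two molecules become one.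

The electronic reaction energy of this step, -35.3 kcal/mol, becomes -31.1 kcal/mol with zero-point energy: the correction amounts to +4.2 kcal/mol.

Every vibration keeps some energy even at absolute zero, its zero-point energy; two molecules end as one, so free motion has turned into further vibrations, and the product side holds more zero-point energy.

Leaving the class aside and counting all 22,029 computed steps in which two molecules become one, none larger than 28 non-hydrogen atoms, around a median of +4.5 kcal/mol, four in five of the corrections lie from +3.4 kcal/mol to +5.6 kcal/mol; for a step whose class is not counted, that gives: electronic reaction energy plus 4.5 kcal/mol, margin 1.1 kcal/mol. That margin comes from the classes counted, most of them cycloadditions, and holds less often outside them.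

Among 73 counted steps of this class the median correction is +3.8 kcal/mol; +3.1 kcal/mol to +4.8 kcal/mol holds four in five; this step lies inside that range.

For a further step of the class: add 3.8 kcal/mol to its electronic reaction energy to obtain the one with zero-point energy; margin 1.0 kcal/mol, as far as that range reaches from the median; what the margin covers is the correction's spread, not the error of a reaction energy.

For this step the count of molecules alone leads to -30.8 kcal/mol, the calculation to -31.1 kcal/mol: a gap of 0.3 kcal/mol, inside the count's margin of 1.1 kcal/mol.

By the class's rule the estimate is -35.3 kcal/mol plus 3.8 kcal/mol, or -31.5 kcal/mol: a gap of 0.4 kcal/mol to the computed -31.1 kcal/mol, inside that rule's margin of 1.0 kcal/mol; on this step the rule by the count of molecules is the closer of the two.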